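What can be read off before any number is asked for? Here is the reaction as drawn for one member: `c1ccc([C:7]#[N+:8][S-:9])cc1.C[C:3](c1ncco1)=[CH2:1]>>C[C@:3]1(c2ncco2)[S:9][N:8]=[C:7](c2ccccc2)[CH2:1]1`. On one side stands `c1ccc([C:7]#[N+:8][S-:9])cc1`: a phenyl ring on C7, then N8 with a formal positive charge, then S9 with a formal negative charge. The alkene `C[C:3](c1ncco1)=[CH2:1]` has a methylene end, C1, and a substituted end, C3, which bears a methyl group and an oxazol-2-yl ring. C7-C1 forms, S9-C3 forms, C7-N8 drops from a triple to a double bond, and C1-C3 drops to a single bond. The product `C[C@@]1(c2ncco2)CC(c2ccccc2)=NS1` holds a five-membered ring. The second member swaps the oxazol-2-yl ring for a methoxy group, as in `CO[C:3](C)=[CH2:1]`, and everything else stays as drawn. So the group that is changed sits on C3, an atom that gains a bond.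

What would a swap on that atom do? From the structures one would expect the methoxy oxygen to push density toward C1 and to ease positive charge on C3. The forecaster reasoned that the oxazol-2-yl ring would pull density away from C1. It argued that this ring would also give up conjugation with the double bond as C3 pyramidalised. The forecaster concluded that the methoxy member would have the lower barrier. It guessed a definite gap in that member's favour.

Unless something else is named, an energy here is an electronic energy at ωB97M-V/def2-TZVP on geometries from B3LYP-D3(BJ)/def2-SVP in the gas phase and a barrier is counted from the separated molecules. The blind forecast that the methoxy member would have the lower barrier does not hold: the barrier in electronic energy above the separated molecules at ωB97M-V/def2-TZVP//B3LYP-D3(BJ)/def2-SVP in the gas phase for the methoxy member, 11.9 kcal/mol, is higher than that for the oxazol-2-yl member, 9.5 kcal/mol. On the size of the gap, the blind forecast of 3.0 kcal/mol for the gap by which the methoxy member would lie below the other, both barriers taken in electronic energy above the separated molecules at ωB97M-V/def2-TZVP//B3LYP-D3(BJ)/def2-SVP in the gas phase, came out 5.4 kcal/mol too large. Stated from one member to the other, the barrier in electronic energy above the separated molecules at ωB97M-V/def2-TZVP//B3LYP-D3(BJ)/def2-SVP in the gas phase of the oxazol-2-yl member lies 2.4 kcal/mol below that of the methoxy member.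

A single energy leaves open what happens at each transition state. What has to be known there? The terms need fixing first: by bond order is meant the Wiberg bond order in the IAO basis, by charge the IAO charge, at B3LYP-D3(BJ)/def2-SVP. Where on the path does each member stand? The transition state is early in both members.

The group sits on C3, and the next bond to ask about is S9-C3. What charge does C3 carry at that point? The charge on C3 at the transition state of the methoxy member, 0.26 e, is more positive than that at the transition state of the oxazol-2-yl member, 0.02 e. Does the other end of that bond differ as well? The charge on S9 at the transition state of the oxazol-2-yl member, 0.03 e, is more positive than that at the transition state of the methoxy member, -0.07 e. Now C7-C1, whose carbon C1 stands next to the changed atom. What sits on C1? The charge on C1 at the transition state of the methoxy member, -0.40 e, is more negative than that at the transition state of the oxazol-2-yl member, -0.31 e. How much of their change in bond order have the forming bonds made by then, and what sits on C7? The two members are about the same in the mean share of their change in bond order that the two forming bonds have made and the charge on C7, all at the transition state.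

How evenly do the two bonds change? The methoxy member shows a synchronicity of 0.72 at the transition state of the methoxy member, and the oxazol-2-yl member shows a synchronicity of 0.77 at the transition state of the oxazol-2-yl member. A sceptic also asks where the step ends. The reaction energy in electronic energy between the separate, relaxed molecules of the two sides at ωB97M-V/def2-TZVP//B3LYP-D3(BJ)/def2-SVP in the gas phase for the methoxy member, -48.3 kcal/mol, and that for the oxazol-2-yl member, -48.3 kcal/mol, are about the same. One last check takes the energies of the geometry calculation itself. The barrier in electronic energy above the separated molecules at B3LYP-D3(BJ)/def2-SVP in the gas phase for the methoxy member, 5.9 kcal/mol, is higher than that for the oxazol-2-yl member, 3.7 kcal/mol.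

Does the charge on S9 go along with the barrier in this pair?

In this pair the lower barrier in electronic energy above the separated molecules at ωB97M-V/def2-TZVP//B3LYP-D3(BJ)/def2-SVP in the gas phase goes with the more positive charge on S9 at the transition state.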